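To the forecaster, the first thing on seeing the structures would be a ring with two ends locked cis and a triple bond with two ends of its own. I write the step down: `O=c1o[cH:9][cH:8][cH:6][cH:4]1.C[C:3]#[C:5]C(F)(F)F>>C[C:3]1=[C:5](C(F)(F)F)[C@H:9]2OC(=O)[C@@H:4]1[CH:6]=[CH:8]2`. As drawn, from left to right, this step is a Diels-Alder reaction of a 2-pyrone with an alkyne. Partner A is `O=c1[cH:4][cH:6][cH:8][cH:9]o1`, which bears C4, C6, C8 and C9, and partner B is `C[C:3]#[C:5]C(F)(F)F`, which bears C3 and C5.

I read off the drawing. C4 sits next to the carbonyl carbon. C9 sits next to the ring oxygen. C3 bears the methyl group. C5 bears the trifluoromethyl group. C4-C3 and C9-C5 are the two bonds that form.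

The forecaster reasoned that the ring oxygen would push density through the ring. C4 should then be the more nucleophilic end, and C9 should be the less nucleophilic one. The forecaster argued that the trifluoromethyl group would pull density out of the triple bond. A nucleophile should then prefer C3, since negative charge would come to sit next to the trifluoromethyl group at C5. The forecaster concluded that C4-C3 would be clearly shorter than C9-C5 at the saddle point. The forecaster judged that the methyl group on C3 would damp that difference.

For the height, the forecaster reasoned that partner A would have to give up its stabilisation. Partner B should be only mildly activated. The forecaster assumed that the locked ring would pay no conformational price. The trifluoromethyl group should also lower the orbital of partner B. For the look of the saddle point, the forecaster pictured both new bonds still beyond bonding distance, and it concluded that the transition state would be central.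

Now I turn to the calculation. The saddle point comes with a single imaginary frequency of 442i cm-1. Along the path the bonds change in one stage.

I take the first new bond. The optimised structure has C4-C3 at 2.35 Å at the transition state. The forecast of 2.15 Å for C4-C3 is 0.20 Å shorter than the calculated value. I take the other one. The same structure has C9-C5 at 2.13 Å. Concerning this distance, the forecast of 2.45 Å for C9-C5 is 0.32 Å longer than the calculated value. Side by side, C4-C3 at the transition state, 2.35 Å, is longer than C9-C5, 2.13 Å. The blind forecast that C4-C3 would be clearly shorter than C9-C5 does not hold. The path ends with C4-C3 at 1.54 Å at the product end of the path and C9-C5 at 1.53 Å.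

I check the frontier orbitals next. The gap from the HOMO of partner A to the LUMO of partner B at B3LYP-D3(BJ)/def2-SVP, 6.8 eV, is larger than the gap from the HOMO of partner B to the LUMO of partner A at B3LYP-D3(BJ)/def2-SVP, 6.3 eV.

Now the height of the climb. Barriers are counted from the complex of the two partners; unless something else is named they are given in electronic energy, in the gas phase, at ωB97M-V/def2-TZVP//B3LYP-D3(BJ)/def2-SVP. With the saddle point and the minima on both sides kept as optimised at B3LYP-D3(BJ)/def2-SVP, the barrier in electronic energy above the complex of the two partners in the gas phase comes to 25.5 kcal/mol at B3LYP-D3(BJ)/def2-SVP, 28.5 kcal/mol at B3LYP/6-31G(d), 28.8 kcal/mol at ωB97X-D/6-311+G(d,p), 28.1 kcal/mol at ωB97X-D/def2-SVP and 27.0 kcal/mol at ωB97M-V/def2-TZVP. The blind forecast of 25.0 kcal/mol for the barrier in electronic energy above the complex of the two partners at ωB97M-V/def2-TZVP//B3LYP-D3(BJ)/def2-SVP in the gas phase lies 2.0 kcal/mol under the calculated value and counts as a hit. The whole step carries a -35.1 kcal/mol reaction energy in electronic energy between the minima at the two ends of the path at ωB97M-V/def2-TZVP//B3LYP-D3(BJ)/def2-SVP in the gas phase.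

I need one more convention. The charges are IAO charges and the bond orders are of Wiberg's kind, in the IAO basis, at B3LYP-D3(BJ)/def2-SVP. At the saddle point I read C4-C3 with a bond order of 0.28 at the transition state and C9-C5 with a bond order of 0.37. Within the partners I read C3-C5 with a bond order of 2.35, C6-C8 with a bond order of 1.45 and C4-C6 with a bond order of 1.42. C4-C3 has made 29% of its change in bond order, and C9-C5 has made 38% of its change in bond order. On average the two forming bonds stand at 33% of their change in bond order. The blind forecast that the transition state would be central does not hold: the saddle point is early.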